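`O=[c:6]1[o:4][n:1][c:7](-[c:3]2ccc(C3CC3)cc2)[o:2]1>>O=[C:6]=[O:4].c1c[c:3]([N:1]=[C:7]=[O:2])ccc1C1CC1`
`O=[c:6]1[o:4][n:1][c:7](-[c:3]2ccc(C(F)F)cc2)[o:2]1>>O=[C:6]=[O:4].FC(F)c1cc[c:3]([N:1]=[C:7]=[O:2])cc1`

The two reactions shown share their class: either one, taken from left to right as drawn, is a loss of carbon dioxide from a dioxazolone to an isocyanate (the Lossen type).

The two structures differ in a single group: the cyclopropyl member carries a cyclopropyl ring where the difluoromethyl member carries a difluoromethyl group. The left-hand side of each reaction holds one molecule, a dioxazolone. Its five-membered ring consists of C6, O4, N1, C7 and O2; C6 bears an exocyclic carbonyl oxygen, and C7 bears a benzene ring through C3. The right-hand side holds two molecules. One is carbon dioxide, which contains C6 and O4. The other is an isocyanate, in which the chain of N1, C7 and O2 is attached to the benzene ring at C3. The five-membered ring is gone. On the right-hand side, C3-N1 is a new bond. Three bonds of the left-hand side are lost: C3-C7, N1-O4 and C6-O2. C7-O2 rises to a double bond, and O4-C6 rises to a double bond. On both sides of both reactions, the changed group stands on the benzene carbon para to C3. That carbon lies three ring bonds from C3, so the group stands neither on an atom whose bonds change nor next to one, but further off.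

At neither level is a structure relaxed again: reactants and products stand as optimised at B3LYP-D3(BJ)/def2-SVP; either member's reaction energy is a difference between the separate, relaxed molecules of the two sides: right-hand side less left-hand side; a difference of 1.0 kcal/mol or less is too close to call; above that, the lower reaction energy is the more negative or less positive one; the four reaction energies are electronic energies, computed for the gas phase. The cyclopropyl member's reaction energy at B3LYP/def2-SVP amounts to -43.5 kcal/mol, the difluoromethyl member's to -45.2 kcal/mol: a difference of 1.7 kcal/mol, and the difluoromethyl member lies lower. At B3LYP-D3(BJ)/def2-SVP the reaction energy of the cyclopropyl member is -39.9 kcal/mol and that of the difluoromethyl member -41.7 kcal/mol; the difluoromethyl member's reaction energy is the lower of the two, by 1.8 kcal/mol. Run the difluoromethyl member's reaction forwards and the cyclopropyl member's backwards, on paper: the energy of that exchange is the difluoromethyl member's reaction energy less the cyclopropyl member's. Putting B3LYP-D3(BJ)/def2-SVP in place of B3LYP/def2-SVP shifts the cyclopropyl member's reaction energy by +3.6 kcal/mol and the difluoromethyl member's by +3.5 kcal/mol; that takes the difference from -1.7 kcal/mol to -1.8 kcal/mol: a change of 0.1 kcal/mol. In this class, where 269 pairs of 190 reactions are counted, one reaction energy shifts by 3.5 kcal/mol and a pair's difference by 0.1 kcal/mol (median sizes); in eight pairs out of ten the difference changes by 0.3 kcal/mol at most; ranking is possible at B3LYP/def2-SVP for 106 pairs: at B3LYP-D3(BJ)/def2-SVP the ranking comes out the same in 96, opposite in none, too close to call in 10; that count includes this pair. On a further pair from this class, take the difference as it stands at B3LYP/def2-SVP and use that value at B3LYP-D3(BJ)/def2-SVP: eight pairs out of ten stay within 0.3 kcal/mol; the lower member stays the lower in 96 of 106 pairs that can be ranked; single reaction energies are shifted at least twice as much, 3.5 kcal/mol against 0.1 kcal/mol in the median; the accuracy of either level is not what these counts test. This pair's own difference changes by 0.1 kcal/mol between the two settings, within the rule's 0.3 kcal/mol; and the difluoromethyl member keeps the lower reaction energy from B3LYP/def2-SVP to B3LYP-D3(BJ)/def2-SVP.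

How often such an estimate holds was counted on some computed cases of the class; for further cases it may hold less often.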